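On seeing the structures, the forecaster thought of a shift of the formyl group from one end of a three-carbon allyl unit to the other. What do the drawings themselves show? The reactant is `C[C:7](C)=[CH:2][CH2:5][CH:9]=O` and the product is `C[C:7](C)([CH:9]=O)[CH:2]=[CH2:5]`. The formyl carbon C9 is bonded to C5 in the reactant and to C7 in the product. C7-C9 forms. C5-C9 breaks. C7-C2 drops to a single bond, and C5-C2 rises to a double bond. The four reacting atoms C7, C2, C5 and C9 form a ring at the saddle point.

What would have to be known to guess a barrier from that alone? The forecaster reasoned that a shift of this kind through one cyclic transition state is electronically disfavoured, so that both partial bonds should be strongly stretched. It reasoned that the transition state would carry unpaired character shared between an allyl-like and an acyl-like fragment. The barrier was expected to lie somewhat under the cost of breaking the bond to the formyl carbon outright. The forecaster held that both fragments are comparatively stable, which should bring that cost under that of an ordinary carbon-carbon bond.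

And the two lengths? The forecaster expected the breaking bond to be much stretched. It expected the forming bond to be somewhat longer still, since the forecaster thought the methyl-bearing carbon the more hindered end. On the position, the forecaster judged the product somewhat less stable than the reactant, but it reasoned that both bonds would be extended by comparable amounts. Its guess was a central transition state.

Now the geometry. How long are the two partial bonds? The calculation gives 2.09 Å for C7-C9 and 2.08 Å for C5-C9 at the transition state. How much bonding do these lengths carry? A convention is needed here: bond orders are Wiberg bond orders in the IAO basis and charges are IAO charges, at B3LYP-D3(BJ)/def2-SVP on the data set's geometries. The calculation gives a C7-C9 bond order of 0.39 at the transition state and a C5-C9 bond order of 0.42. The allyl part shows a C5-C2 bond order of 1.31 and a C7-C2 bond order of 1.26. On how far each has come: C7-C9 has made 40% of its change in bond order, and C5-C9 has made 59% of its change in bond order. For the pair, on average the two forming and breaking bonds stand at 50% of their change in bond order.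

How high is the saddle point? Before any energy, the convention: barriers are counted from the reactant as the data set optimised it on its own; unless something else is named they are given in electronic energy, in the gas phase, at B3LYP-D3/TZVP. The energies are the RGD1 data set's own, at B3LYP-D3/TZVP; the set assigned the saddle point to this reaction with a trained classifier and reports no path followed from it at a DFT level; bond orders and charges are ours, at B3LYP-D3(BJ)/def2-SVP on the data set's geometries. The calculation gives a 61.4 kcal/mol barrier in electronic energy at B3LYP-D3/TZVP in the gas phase (above the reactant as the data set optimised it on its own). Between the two sides it gives a reaction energy of 3.7 kcal/mol in electronic energy at B3LYP-D3/TZVP in the gas phase (between the molecules of the two sides, each as the data set optimised it on its own). For the back reaction it gives a reverse barrier of 57.7 kcal/mol in electronic energy at B3LYP-D3/TZVP in the gas phase (above the product as the data set optimised it on its own).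

What became of each guess? On the barrier: the blind forecast of 49.0 kcal/mol for the barrier in electronic energy at B3LYP-D3/TZVP in the gas phase (above the reactant as the data set optimised it on its own) came out 12.4 kcal/mol too low. On the forming bond: the blind forecast of 2.35 Å for C7-C9 at the transition state came out 0.26 Å too long. On the breaking bond: the forecast of 2.20 Å for C5-C9 came out 0.12 Å too long, which counts as a hit. On the position of the saddle point: the blind forecast that the transition state would be central holds: this is a central transition state.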